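`C[C:8]1=[C:6](Br)[CH2:3][C:7](=[O:1])[CH2:5]1`

Start with what sits where. On C6 you find a bromine, on its ring neighbour C8 a methyl group, and these two carbons share the ring double bond. The carbonyl carbon C7 has a methylene on each side, C3 and C5. All of this lies in one five-membered ring. Here is the step as drawn: `C[C:8]1=[C:6](Br)[CH2:3][C:7](=[O:1])[CH2:5]1>>C[C:8]([C:6](Br)=[CH2:3])=[CH2:5].[C-:7]#[O+:1]`.

The step drawn here, read from left to right, is a cheletropic loss of carbon monoxide from a cyclic ketone to a diene.

What must change? You can read it off the drawing: C3-C7 and C5-C7 break, and C7 leaves with O1 as carbon monoxide. C3-C6 and C8-C5 rise to double bonds, and C6-C8 drops to a single bond.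

How high should the climb be? The forecaster reasoned that nothing in the ring would push the two bonds apart. It reasoned that breaking two carbon-carbon bonds in one concerted motion should be costly even when allowed. And the products? The forecaster expected them to lie uphill in electronic energy, since two strong carbon-carbon bonds go and only a conjugated diene and the triple bond of carbon monoxide come in return.

Now for the calculation. What follows is electronic energy at ωB97M-V/def2-TZVP on geometries from B3LYP-D3(BJ)/def2-SVP in the gas phase wherever nothing else is named, with each barrier counted from the reactant at its lowest located minimum. For the height of the saddle point, it arrives at a barrier in electronic energy above the reactant at its lowest located minimum at ωB97M-V/def2-TZVP//B3LYP-D3(BJ)/def2-SVP in the gas phase that comes to 58.1 kcal/mol. The blind forecast of 48.0 kcal/mol for the barrier in electronic energy above the reactant at its lowest located minimum at ωB97M-V/def2-TZVP//B3LYP-D3(BJ)/def2-SVP in the gas phase lies 10.1 kcal/mol under the calculated value.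

Can you start the count anywhere else? The path has a minimum at its reactant end, and that is a starting point of its own. What you meet from there is a barrier in electronic energy above the minimum at the reactant end of the path at ωB97M-V/def2-TZVP//B3LYP-D3(BJ)/def2-SVP in the gas phase that comes to 58.1 kcal/mol.

Next, keep the structures and change the method. Keeping the structures of the saddle point and of the minima on both sides as B3LYP-D3(BJ)/def2-SVP gave them, the barrier in electronic energy above the reactant at its lowest located minimum in the gas phase is 56.1 kcal/mol at B3LYP-D3(BJ)/def2-SVP, 55.6 kcal/mol at B3LYP/6-31G(d), 54.3 kcal/mol at B3LYP-D3(BJ)/6-31G(d) and 58.1 kcal/mol at ωB97M-V/def2-TZVP. How far do the two other results sit from the level of the geometry? Going from B3LYP-D3(BJ)/def2-SVP to B3LYP/6-31G(d)//B3LYP-D3(BJ)/def2-SVP, in electronic energy in the gas phase, moves the barrier, counted from the reactant at its lowest located minimum, by 0.5 kcal/mol, which counts as about the same. Going from B3LYP-D3(BJ)/def2-SVP to B3LYP-D3(BJ)/6-31G(d)//B3LYP-D3(BJ)/def2-SVP, in electronic energy in the gas phase, lowers the barrier, counted from the reactant at its lowest located minimum, by 1.8 kcal/mol.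

Last among the variations comes the medium, with two solvents and two continuum models. Going from the gas phase to a conductor-like polarizable continuum model of acetonitrile at B3LYP-D3(BJ)/def2-SVP, in electronic energy, raises the barrier, counted from the reactant at its lowest located minimum, by 2.1 kcal/mol. Keep the solvent and change the model: going from the gas phase to the SMD (solvation model based on density) continuum model of acetonitrile at B3LYP-D3(BJ)/def2-SVP, in electronic energy, raises the barrier, counted from the reactant at its lowest located minimum, by 4.1 kcal/mol. Then change the solvent. Going from the gas phase to a conductor-like polarizable continuum model of toluene at B3LYP-D3(BJ)/def2-SVP, in electronic energy, raises the barrier, counted from the reactant at its lowest located minimum, by 1.2 kcal/mol. Its second model comes to this: going from the gas phase to the SMD (solvation model based on density) continuum model of toluene at B3LYP-D3(BJ)/def2-SVP, in electronic energy, raises the barrier, counted from the reactant at its lowest located minimum, by 3.3 kcal/mol.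

Where does the step lead? The calculation closes the path with a reaction energy of 26.3 kcal/mol in electronic energy between the minima at the two ends of the path at ωB97M-V/def2-TZVP//B3LYP-D3(BJ)/def2-SVP in the gas phase. Beside it stands a reaction energy of 31.0 kcal/mol in electronic energy between the minima at the two ends of the path at B3LYP-D3(BJ)/def2-SVP in the gas phase. Beyond the end of the path lies a reaction energy of 28.0 kcal/mol in electronic energy between the separate, relaxed molecules of the two sides at ωB97M-V/def2-TZVP//B3LYP-D3(BJ)/def2-SVP in the gas phase. The blind forecast of 14.0 kcal/mol for the reaction energy in electronic energy between the separate, relaxed molecules of the two sides at ωB97M-V/def2-TZVP//B3LYP-D3(BJ)/def2-SVP in the gas phase lies 14.0 kcal/mol under the calculated value.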